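`FC(F)(F)[C:7]([CH:4]=[C:3]=[O:9])=[O:8].C1C[C:2](=[O:6])C1>>FC(F)(F)[C:7]1=[CH:4][C:3](=[O:9])[O:6][C:2]2(CCC2)[O:8]1`

`C[C:7](=[O:8])[CH:4]=[C:3]=[O:9].C1C[C:2](=[O:6])C1>>C[C:7]1=[CH:4][C:3](=[O:9])[O:6][C:2]2(CCC2)[O:8]1`

Taken from left to right as drawn, the one reaction is a [4+2] cycloaddition of an alpha-oxoketene with a carbonyl compound to a 1,3-dioxin-4-one and so is the other.

The single change between the two drawings is the group on C7: a trifluoromethyl group in the trifluoromethyl member, a methyl group in the methyl member. On the left-hand side of each reaction stand two separate molecules. One is the open-chain alpha-oxoketene, in which C7 bears the varied group, carries O8 as a carbonyl oxygen and is joined through C4 to the ketene carbon C3. The other, common to both members, is a ketone with a four-membered ring, its carbonyl made up of C2 and O6. On the right-hand side of each reaction stands one molecule, in which a six-membered ring shares one carbon with a four-membered ring. The new ring runs through C7, C4, C3, O6, C2 and O8, and C2 is the shared atom. Two bonds form in both members, O8-C2 and C3-O6. O8-C7, C4-C3 and C2-O6 each drop to a single bond, and C7-C4 rises to a double bond. On each side the varied group stands directly on C7, an atom whose bonds to O8 and C4 both change. Of the two new bonds, O8-C2 starts at O8, a neighbour of C7, and C3-O6 starts at C3, one atom further off, beyond C4.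

Only the medium changes; the reaction energies stay electronic and at B3LYP-D3(BJ)/def2-SVP; a difference of 1.0 kcal/mol or less is too close to call; above that, the lower reaction energy is the more negative or less positive one; in the solvent model no structure is relaxed again: reactants and products stand as optimised in the gas phase; either member's reaction energy is a difference between the separate, relaxed molecules of the two sides: right-hand side less left-hand side.

Taken in the gas phase, the reaction energy is -29.9 kcal/mol in the trifluoromethyl member's case and -30.6 kcal/mol in the methyl member's; neither is named as the lower, since 0.7 kcal/mol is too close to call.

In a conductor-like polarizable continuum model of acetonitrile, -27.0 kcal/mol is computed as the reaction energy of the trifluoromethyl member, -28.4 kcal/mol as that of the methyl member, so that the methyl member lies 1.4 kcal/mol lower.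

The difference, the methyl member's reaction energy less the trifluoromethyl member's, is what a formal exchange would cost or give: the methyl member's reaction forwards together with the trifluoromethyl member's backwards.

The shifts from the gas phase to the conductor-like model of acetonitrile are +2.9 kcal/mol (the trifluoromethyl member) and +2.2 kcal/mol (the methyl member): the difference goes from -0.7 kcal/mol to -1.4 kcal/mol, a change of 0.7 kcal/mol.

In this class, where 824 pairs of 468 reactions are counted, a reaction energy shifts by 1.7 kcal/mol in the median, a difference by 0.5 kcal/mol (sizes only); eight in ten differences change by 1.1 kcal/mol at most; ranking is possible in the gas phase for 551 pairs: in the conductor-like model of acetonitrile the ranking comes out the same in 502, opposite in 1, too close to call in 48; this pair was itself counted.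

For a pair of the class that was not counted, estimate the difference in the conductor-like model of acetonitrile by the one in the gas phase; eight times out of ten the two lie within 1.1 kcal/mol; the lower member stays the lower in 502 of 551 pairs that can be ranked; single reaction energies are shifted at least twice as much, 1.7 kcal/mol against 0.5 kcal/mol in the median; the 1.1 kcal/mol reflects how the differences scatter, not how accurate the continuum model is.

The rule, applied to this pair, misses by 0.7 kcal/mol, within the 1.1 kcal/mol allowed; and a ranking is possible in the conductor-like model of acetonitrile (the methyl member lower) but not in the gas phase.

How often such an estimate holds was counted on some computed cases of the class; for further cases it may hold less often.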